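`C=C[C:4]#[N+:1][O-:9].CC(=O)O[CH:6]=[C:8](C)C`

Let us begin with the bonds. Two new bonds have to be made, C4-C8 and O9-C6, and no bond is broken outright. You can read this off the labelled reaction, `C=C[C:4]#[N+:1][O-:9].CC(=O)O[CH:6]=[C:8](C)C>>C=C[C:4]1=[N:1][O:9][C@@H:6](OC(C)=O)[C:8]1(C)C`.

Look at the partners. In `C=C[C:4]#[N+:1][O-:9]` the carbon C4 carries a vinyl group and is joined by a triple bond to N1, which bears a positive formal charge; O9, with a negative formal charge, sits on N1. In `CC(=O)O[CH:6]=[C:8](C)C` the carbon C6 carries the acetoxy group and one hydrogen, and it is doubly bonded to C8, which carries two methyl groups. What does the product show? In `C=C[C:4]1=[N:1][O:9][C@@H:6](OC(C)=O)[C:8]1(C)C` the atoms C4, N1, O9, C6 and C8 make up a ring of five. C4-N1 drops to a double bond, and C8-C6 drops to a single bond. At the transition state the reacting atoms form a ring of five atoms.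

So what is open? Three things. Where on the path does the transition state lie? How high is it? And do the two new bonds change side by side or one after the other?

To follow a path you need conventions, so take them down now. For the energies, the level is B3LYP-D3(BJ)/def2-SVP in the gas phase and the energies are given in electronic energy, unless something else is named; a barrier is counted from the complex of the two partners. For the bonds, the charges are IAO charges and the bond orders are of Wiberg's kind, in the IAO basis.

Start at the reactant end and look at the two gaps that have to close, carbon to carbon and oxygen to carbon. There, at 1% of the stretch of the path in which the bonds change the electronic energy at B3LYP-D3(BJ)/def2-SVP in the gas phase is 15.6 kcal/mol above the complex of the two partners, with C4-C8 at 2.57 Å (bond order 0.05), O9-C6 at 2.58 Å (0.05).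

Where is the top? In the calculation, the transition state comes at 29% of the stretch of the path in which the bonds change. And how is that position to be judged? Judged by how far the bond changes have come, the transition state is early. How high is it, then? The saddle point stands for a barrier of 22.3 kcal/mol in electronic energy above the complex of the two partners at B3LYP-D3(BJ)/def2-SVP in the gas phase. Does a second method on the same geometry give the same figure? A single-point energy yields a barrier of 25.3 kcal/mol in electronic energy above the complex of the two partners at ωB97M-V/def2-TZVP//B3LYP-D3(BJ)/def2-SVP in the gas phase.

Now walk on toward the product end, and keep your eye on the same two distances and their bond orders, each against the other. On the product side of the top, at 74% of the stretch of the path in which the bonds change the electronic energy at B3LYP-D3(BJ)/def2-SVP in the gas phase is 4.6 kcal/mol below the complex of the two partners, with C4-C8 at 1.68 Å (bond order 0.87), O9-C6 at 1.89 Å (0.64).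

Is there any stop on the way, an intermediate between the two bond closures? The path runs in one stage.

That leaves the question of sequence. You have two new bonds within one ring closure, one from carbon to carbon and one from oxygen to carbon. Which of them moves ahead of the other? The computed bond orders settle it: along the path C4-C8 changes before O9-C6.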